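In `CS(=O)(=O)[N:8]=[N+:9]=[N-:2].C/[CH:3]=[CH:4]\OC(F)(F)F>>CS(=O)(=O)[N:8]1[N:9]=[N:2][C@@H:3](C)[C@H:4]1OC(F)(F)F`, the methanesulfonyl group sits on N8 of the azide, a methyl group sits on C3 of the alkene, and a trifluoromethoxy group sits on C4. Two new bonds form, N8-C4 and N2-C3, and the product is a five-membered ring of N8, N9, N2, C3 and C4. C4-C3 drops to a single bond and N8-N9 drops to a single bond.

The step drawn here, read from left to right, is a 1,3-dipolar cycloaddition of an azide to an alkene.

From the structures the forecaster reasoned that the sulfonyl group would drain electron density from the azide. It reasoned that the oxygen lone pair on C4 should make C3 the nucleophilic end of the alkene. The trifluoromethyl group on that oxygen should weaken this donation, and the methyl group on C3 should add some cost as N2 approaches. The forecaster concluded that the barrier should sit somewhat below that of an unactivated azide with a plain alkene. For the reaction energy the forecaster reasoned that trading two pi bonds for two new sigma bonds would release energy. Loss of the cumulated azide and the new ring should take back some of that gain, and the cis methyl and trifluoromethoxy groups should add some further cost.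

Unless the sentence names something else, read every energy as electronic energy at ωB97M-V/def2-TZVP on geometries from B3LYP-D3(BJ)/def2-SVP in the gas phase and every barrier as measured from the separated molecules. The calculation gives this saddle point a barrier of 23.2 kcal/mol at ωB97M-V/def2-TZVP//B3LYP-D3(BJ)/def2-SVP in the gas phase, in electronic energy, above the separated molecules. The blind forecast of 16.0 kcal/mol for the barrier in electronic energy above the separated molecules at ωB97M-V/def2-TZVP//B3LYP-D3(BJ)/def2-SVP in the gas phase turned out 7.2 kcal/mol too low.

The height of the climb also depends on the method applied to the structures. Across the methods, one set of structures, the saddle point and the minima on both sides as optimised at B3LYP-D3(BJ)/def2-SVP, gives a barrier in electronic energy above the separated molecules in the gas phase of 15.0 kcal/mol at B3LYP-D3(BJ)/def2-SVP, 18.7 kcal/mol at M06-2X/6-31G(d), 21.4 kcal/mol at ωB97X-D/6-311+G(d,p), 20.1 kcal/mol at ωB97X-D/def2-SVP and 23.2 kcal/mol at ωB97M-V/def2-TZVP. Set against the method of the geometries, going from B3LYP-D3(BJ)/def2-SVP to M06-2X/6-31G(d)//B3LYP-D3(BJ)/def2-SVP, in electronic energy in the gas phase, raises the barrier, counted from the separated molecules, by 3.7 kcal/mol. In the second comparison, going from B3LYP-D3(BJ)/def2-SVP to ωB97X-D/def2-SVP//B3LYP-D3(BJ)/def2-SVP, in electronic energy in the gas phase, raises the barrier, counted from the separated molecules, by 5.1 kcal/mol. In the third comparison, going from B3LYP-D3(BJ)/def2-SVP to ωB97X-D/6-311+G(d,p)//B3LYP-D3(BJ)/def2-SVP, in electronic energy in the gas phase, raises the barrier, counted from the separated molecules, by 6.4 kcal/mol.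

Solvent enters last. In the first case, going from the gas phase to a conductor-like polarizable continuum model of toluene at B3LYP-D3(BJ)/def2-SVP, in electronic energy, moves the barrier, counted from the separated molecules, by 0.4 kcal/mol: the two values count as about the same. In the second, going from the gas phase to the SMD (solvation model based on density) continuum model of toluene at B3LYP-D3(BJ)/def2-SVP, in electronic energy, moves the barrier, counted from the separated molecules, by 0.9 kcal/mol: the two values count as about the same. Next, going from the gas phase to a conductor-like polarizable continuum model of acetonitrile at B3LYP-D3(BJ)/def2-SVP, in electronic energy, moves the barrier, counted from the separated molecules, by 0.5 kcal/mol: the two values count as about the same. Finally, going from the gas phase to the SMD (solvation model based on density) continuum model of acetonitrile at B3LYP-D3(BJ)/def2-SVP, in electronic energy, lowers the barrier, counted from the separated molecules, by 1.3 kcal/mol.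

The step ends at the triazoline ring. The step has a reaction energy of -32.2 kcal/mol at ωB97M-V/def2-TZVP//B3LYP-D3(BJ)/def2-SVP in the gas phase, in electronic energy, between the separate, relaxed molecules of the two sides. The blind forecast of -24.0 kcal/mol for the reaction energy in electronic energy between the separate, relaxed molecules of the two sides at ωB97M-V/def2-TZVP//B3LYP-D3(BJ)/def2-SVP in the gas phase turned out 8.2 kcal/mol too high. The path has a reaction energy of -22.6 kcal/mol at ωB97M-V/def2-TZVP//B3LYP-D3(BJ)/def2-SVP in the gas phase, in electronic energy, between the minima at the two ends of the path. The same path has a reaction energy of -17.7 kcal/mol at B3LYP-D3(BJ)/def2-SVP in the gas phase, in electronic energy, between the minima at the two ends of the path.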